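`O=[C:9]1[CH2:8][C@@:3](c2ccccc2Cl)(C(F)(F)F)[O:4]1`

Both reactants are four-membered lactones. Their ring runs through C3, O4, the carbonyl carbon C9 and the methylene carbon C8. C3 carries a trifluoromethyl group, and beside it stands the group that varies: 2-chlorophenyl in `O=[C:9]1[CH2:8][C@@:3](c2ccccc2Cl)(C(F)(F)F)[O:4]1` and acetoxymethyl in `CC(=O)OC[C@:3]1(C(F)(F)F)[CH2:8][C:9](=O)[O:4]1`. As drawn, C8-C3 breaks and O4-C9 breaks. C8 and C9 leave as ketene, common to both reactions, with C8-C9 rising to a double bond. O4 stays on C3, and C3-O4 rises to a double bond in a trifluoromethyl ketone. The one change thus sits directly on a reacting atom, the carbon at which C8-C3 breaks.

From the structures, the forecaster reasoned that C3 would carry partial positive charge as its bond to C8 stretched. An aryl ring on C3 should spread that charge through conjugation with the forming carbonyl. The forecaster thought the ortho chlorine would blunt this benefit without removing it. An acetoxymethyl group would offer no conjugation, and its ester oxygen should pull electron density from C3. The forecaster concluded that the 2-chlorophenyl lactone would open with the lower barrier, and it expected the ortho chlorine to limit the gap.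

Unless something else is named, an energy here is an electronic energy at ωB97M-V/def2-TZVP on geometries from B3LYP-D3(BJ)/def2-SVP in the gas phase, and a barrier is counted from the reactant at its lowest located minimum. The blind forecast that the 2-chlorophenyl member would have the lower barrier does not hold: the barrier in electronic energy above the reactant at its lowest located minimum at ωB97M-V/def2-TZVP//B3LYP-D3(BJ)/def2-SVP in the gas phase for the 2-chlorophenyl member, 62.1 kcal/mol, is higher than that for the acetoxymethyl member, 54.3 kcal/mol. In the calculation, the barrier in electronic energy above the reactant at its lowest located minimum at ωB97M-V/def2-TZVP//B3LYP-D3(BJ)/def2-SVP in the gas phase of the 2-chlorophenyl member lies 7.8 kcal/mol above that of the acetoxymethyl member. On the size of that gap, the blind forecast of 3.0 kcal/mol for the gap by which the 2-chlorophenyl member would lie below the other, both barriers taken in electronic energy above the reactant at its lowest located minimum at ωB97M-V/def2-TZVP//B3LYP-D3(BJ)/def2-SVP in the gas phase, came out 10.8 kcal/mol too large. For comparison, the barrier in electronic energy above the reactant at its lowest located minimum at B3LYP-D3(BJ)/def2-SVP in the gas phase for the 2-chlorophenyl member, 56.6 kcal/mol, is higher than that for the acetoxymethyl member, 54.5 kcal/mol.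

The two transition states can now be examined bond by bond. Bond orders are Wiberg bond orders in the IAO basis and charges are IAO charges, at B3LYP-D3(BJ)/def2-SVP. The bond at the varied carbon is the place to begin, and for it the share of its change in bond order that C8-C3 has made at the transition state of the 2-chlorophenyl member, 64%, is larger than that at the transition state of the acetoxymethyl member, 43%. The other ring bond in play is O4-C9, and here the share of its change in bond order that O4-C9 has made at the transition state of the acetoxymethyl member, 83%, is larger than that at the transition state of the 2-chlorophenyl member, 60%. Within each member, at the transition state of the acetoxymethyl member, O4-C9 is further along than C8-C3, while C8-C3 and O4-C9 are about equally far along at the transition state of the 2-chlorophenyl member. The transition state is late in both members. The step ends at the separated products, where the reaction energy in electronic energy between the separate, relaxed molecules of the two sides at ωB97M-V/def2-TZVP//B3LYP-D3(BJ)/def2-SVP in the gas phase for the acetoxymethyl member, 36.0 kcal/mol, and that for the 2-chlorophenyl member, 36.8 kcal/mol, are about the same.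

The charges on the reacting atoms remain to be compared, beginning at the carbon that bears the varied group. The charge on C3 at the transition state of the acetoxymethyl member, 0.28 e, and that at the transition state of the 2-chlorophenyl member, 0.29 e, are about the same. At the carbonyl carbon of the ring, the charge on C9 at the transition state of the 2-chlorophenyl member, 0.48 e, is more negative than that at the transition state of the acetoxymethyl member, 0.57 e. The oxygen that stays on C3 comes next, and there the charge on O4 at the transition state of the acetoxymethyl member, -0.60 e, is more negative than that at the transition state of the 2-chlorophenyl member, -0.43 e. Does the charge on O4 go along with the barrier in this pair?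

In this pair the lower barrier in electronic energy above the reactant at its lowest located minimum at ωB97M-V/def2-TZVP//B3LYP-D3(BJ)/def2-SVP in the gas phase goes with the more negative charge on O4 at the transition state.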